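`Fc1cccc([C:8]#[N+:3][O-:2])c1.CC(=O)[C:4]#[CH:6]`

Five atoms make up the ring in which the bonds change: C8, N3 and O2 of one molecule, C4 and C6 of the other. Trust nothing yet and go to the drawing: `Fc1cccc([C:8]#[N+:3][O-:2])c1.CC(=O)[C:4]#[CH:6]>>CC(=O)[c:4]1[c:8](-c2cccc(F)c2)[n:3][o:2][cH:6]1`. As drawn, from left to right, this step is a 1,3-dipolar cycloaddition of a nitrile oxide to an alkyne. In `[O-:2][N+:3]#[C:8]c1cccc(F)c1`, C8 bears the fluorophenyl ring and stands at one end of the chain C8, N3, O2, with a formal positive charge on N3 and a formal negative charge on O2. C8 and N3 are joined by a triple bond as drawn, N3 and O2 by a single bond. In `[CH:6]#[C:4]C(C)=O`, a triple bond joins C4 and C6; C4 bears the acetyl group and C6 bears a hydrogen. Two bonds form as drawn, C8-C4 and O2-C6. The drawing pairs the carbon C8 with the acetyl-bearing carbon C4, and the oxygen O2 with the hydrogen-bearing carbon C6. In `CC(=O)[c:4]1[cH:6][o:2][n:3][c:8]1-c1cccc(F)c1` the five atoms are one ring, O2 stays bound to N3 and N3 to C8, the fluorophenyl ring stays on C8 and the acetyl group on C4.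

But a drawing of the two ends is silent on the path between them, and a sceptic asks for that path. Every claim from here on needs a number behind it, and every number needs its terms. Terms first: unless the sentence names something else, read every energy as electronic energy at B3LYP-D3(BJ)/def2-SVP in the gas phase and every barrier as measured from the complex of the two partners. Bond orders are Wiberg bond orders in the IAO basis. Along the path the bonds change in one stage.

Where on that path does the transition state lie? 29% of the stretch of the path in which the bonds change lies before the transition state. What do C8-C4 and O2-C6 measure at that point? The point at 29% of the stretch of the path in which the bonds change has an electronic energy at B3LYP-D3(BJ)/def2-SVP in the gas phase of 14.5 kcal/mol above the complex of the two partners, with 2.31 Å for C8-C4 (bond order 0.23), 2.15 Å for O2-C6 (0.26). How high is the climb there? The calculation gives a barrier that comes to 14.5 kcal/mol in electronic energy above the complex of the two partners at B3LYP-D3(BJ)/def2-SVP in the gas phase. The second figure for the same climb is a barrier that comes to 16.6 kcal/mol in electronic energy above the complex of the two partners at ωB97M-V/def2-TZVP//B3LYP-D3(BJ)/def2-SVP in the gas phase. How far have the bond changes come at this saddle point? Judged by how far the bond changes have come at the transition state, 20% on average (under 40% early, over 60% late), the transition state is early; the per cent of the stretch says where it lies on the way, which is another measure.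

Hold C8-C4 and O2-C6 to account again. What do these two bonds measure near the close of the stretch? The point at 98% of the stretch of the path in which the bonds change has an electronic energy at B3LYP-D3(BJ)/def2-SVP in the gas phase of 60.7 kcal/mol below the complex of the two partners, with 1.51 Å for C8-C4 (bond order 1.15), 1.39 Å for O2-C6 (1.12). The point at 98% of that stretch is not the path's end: its energy stands 12.9 kcal/mol above the minimum at the product end of the path. The step carries a -73.6 kcal/mol reaction energy in electronic energy between the minima at the two ends of the path at B3LYP-D3(BJ)/def2-SVP in the gas phase.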